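Start with what you can read off the drawing: `C/[CH:7]=[CH:5]/[CH:2]=[CH2:4].C[N:9]=[O:3]>>C[C@H:7]1[CH:5]=[CH:2][CH2:4][N:9](C)[O:3]1`. What sits on the reacting atoms? On the diene, a methyl group and one hydrogen sit on C7, at one end of the four-carbon chain. The other end, C4, is a methylene end with two hydrogens and no substituent. Between them stand C5 and C2, each with one hydrogen. The diene's double bonds are C5-C7, drawn trans, and C2-C4. In the other molecule, a methyl group sits on the nitrogen N9 of the nitroso group, and the oxygen O3 is bonded to N9 alone.

As drawn, from left to right, this step is a hetero-Diels-Alder reaction of a diene with a heterodienophile.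

Which atoms meet? Read the labels across the arrow. C4 ends up joined to N9, so the new bond C4-N9 forms, and C7 ends up joined to O3, so the new bond C7-O3 forms. Which end of the diene takes which atom, then? You can see that the methylene end takes the nitrogen and the methyl-bearing end takes the oxygen. And the bonds already there? C5-C7 drops to a single bond, C4-C2 drops to a single bond, and N9-O3 drops to a single bond, while C2-C5 rises to a double bond. At the saddle point the reacting atoms form a ring of six atoms, and the shape of the transition state is endo.

What is new in the product? You get a six-membered ring with nitrogen and oxygen as neighbours and one double bond, C2-C5. C4 is now a ring methylene bonded to N9, N9 keeps its methyl group, and C7 is a stereocentre bearing O3, a methyl group and a hydrogen.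

Electronic energies in the gas phase, barriers from the separated molecules; both levels on geometries from B3LYP-D3(BJ)/def2-SVP.

Between B3LYP-D3(BJ)/def2-SVP and ωB97M-V/def2-TZVP this step's barrier moves by +9.3 kcal/mol: from 3.7 kcal/mol to 13.0 kcal/mol.

For that change the class's median is +5.2 kcal/mol over 638 steps computed alike; eight of ten lie between +1.3 kcal/mol and +9.4 kcal/mol; this step lies inside that span.

What to allow for on a next step of this class computed alike: 4.2 kcal/mol around the barrier at B3LYP-D3(BJ)/def2-SVP with the class's median added, as in eight of ten or more of these steps.

On this step itself 3.7 kcal/mol with the median added gives 8.9 kcal/mol, 4.1 kcal/mol from the 13.0 kcal/mol at ωB97M-V/def2-TZVP: within that allowance.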